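`[CH:1]#[N+:2][CH2-:3].C[C:8](C)=[CH:5]OC(F)(F)F`

Two methyl groups sit on C8 of the alkene `C[C:8](C)=[CH:5]OC(F)(F)F`, and the neighbouring carbon, C5, carries one hydrogen and a trifluoromethoxy group. Its partner is `[CH:1]#[N+:2][CH2-:3]`, a three-atom chain: C1 is a terminal carbon with one hydrogen, triple-bonded to the positively charged N2, and C3 is a methylene end with a formal negative charge. Each terminus of the chain can meet either alkene carbon, which leaves two pairings.

In path 2, C1-C5 and C3-C8 form, and the product is `C[C:8]1(C)[CH2:3][N:2]=[CH:1][C@H:5]1OC(F)(F)F`. In path 1, C1-C8 and C3-C5 form, and the product is `C[C:8]1(C)[CH:1]=[N:2][CH2:3][C@H:5]1OC(F)(F)F`. On either path C5-C8 drops to a single bond and C1-N2 drops to a double bond. Either product is a five-membered ring holding one nitrogen atom and a carbon-nitrogen double bond. In the path 2 ring, C8 is bonded to C3 and C5 to C1. In the path 1 ring, these partners are exchanged.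

What can the structures alone say about the choice between the two pairings? From the drawings alone, the forecaster reasoned that C1 would be the electrophilic end of the chain (probably a mistake, as that carbon is usually the nucleophilic end in a nitrile ylide like this one) and that C3 would carry the negative charge. It thought that the two methyl groups would push density onto C8 (probably also a mistake, as they tend to shift the π density towards C5), and that the oxygen lone pairs would still conjugate with the alkene despite the inductive pull of the trifluoromethyl group. On those premises, the forecaster expected that C1 would begin bonding at C8, and that partial positive character would build at C5 beside the oxygen. Path 2 would bring C1 to the oxygen-bearing carbon and C3 to the doubly methylated carbon. The forecaster argued that this pairing would put charge on the wrong atoms and would lose the stabilisation by oxygen. The forecaster expected that path 1 would have the lower barrier, and it reasoned that the gap would be small because the oxygen substituent would be a weak director.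

Unless something else is named, barriers are counted from the separated molecules and given in electronic energy, in the gas phase, at ωB97M-V/def2-TZVP//B3LYP-D3(BJ)/def2-SVP. The blind forecast that path 1 would have the lower barrier holds: the barrier in electronic energy above the separated molecules at ωB97M-V/def2-TZVP//B3LYP-D3(BJ)/def2-SVP in the gas phase on path 1, 10.4 kcal/mol, is lower than that on path 2, 11.9 kcal/mol. On the size of the separation, the blind forecast of 2.5 kcal/mol for the gap by which path 1 would lie below the other, both barriers taken in electronic energy above the separated molecules at ωB97M-V/def2-TZVP//B3LYP-D3(BJ)/def2-SVP in the gas phase, came out 1.0 kcal/mol too large, which counts as a hit.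

The geometries of the two saddle points come next, and the bond orders are of Wiberg's kind, in the IAO basis, at B3LYP-D3(BJ)/def2-SVP. Path 2 brings C1 to C5 and C3 to C8. C3-C8 at the transition state of path 2, 2.45 Å, is longer than C1-C5, 2.36 Å. Read as bond orders, C1-C5 has covered 26% of the way to its product bond order at the transition state of path 2, and C3-C8 has covered 26% of the way to its product bond order. At the transition state of path 2, C1-C5 and C3-C8 are about equally far along.

Path 1 pairs the termini the other way, C1 with C8 and C3 with C5. C3-C5 at the transition state of path 1, 2.43 Å, is longer than C1-C8, 2.37 Å. Here too the bond orders can be followed: C1-C8 has covered 26% of the way to its product bond order at the transition state of path 1, and C3-C5 has covered 25% of the way to its product bond order. At the transition state of path 1, C1-C8 and C3-C5 are about equally far along.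

With both saddle points described, the two routes can be set side by side. In the energy comparison, path 1 is favoured over path 2, of the paths computed, and the barrier in electronic energy above the separated molecules at ωB97M-V/def2-TZVP//B3LYP-D3(BJ)/def2-SVP in the gas phase of path 1 lies 1.5 kcal/mol below that of path 2. As for the place of the saddle points along the way from the starting molecules to the rings, the transition state is early in both paths.

The discussion rests on these two saddle points and their end points alone. Turning to the two rings themselves, the reaction energy in electronic energy between the separate, relaxed molecules of the two sides at ωB97M-V/def2-TZVP//B3LYP-D3(BJ)/def2-SVP in the gas phase on path 2, -73.6 kcal/mol, is higher than that on path 1, -75.1 kcal/mol. One further pair of barriers remains: the barrier in electronic energy above the separated molecules at B3LYP-D3(BJ)/def2-SVP in the gas phase on path 1, 7.9 kcal/mol, is lower than that on path 2, 9.4 kcal/mol.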